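The bonds that this step has to make and break can all be read off its drawing: `C[C:9](NCC[CH3:2])=[O:1]>>C[C@:9]1([OH:1])NCC[CH2:2]1`. By its class are meant the steps of two public data sets, computed anew, that share its pattern of bonds formed, broken and changed in order between the same elements. Which bonds are they? C2-C9 forms, O1-H2 forms and C2-H2 breaks, while C9-O1 drops to a single bond.

What are you looking at on the left? One neutral molecule, an open-chain secondary amide, and no second partner: every reacting atom stands in this one molecule. Its nitrogen carries one hydrogen, an acetyl group and a propyl chain. C9 is the carbonyl carbon of that acetyl group, and you can read off its three neighbours: O1 through a double bond, a methyl group, and the nitrogen. O1 bears no hydrogen and has no other neighbour.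

Where is C2? Walk along the propyl chain from the nitrogen and you pass two methylene groups; C2 is the methyl end of the chain, with three hydrogens, and H2 is one of them. Nothing joins C2 to C9 directly: the nitrogen and those two methylene groups lie between them.

What has to happen to H2? It leaves C2 and ends on O1, while C2 takes up its bond to C9. At the saddle point, C9, O1, H2 and C2 form a ring of four atoms.

And what do you get on the right? A saturated five-membered ring of C9, C2, the two methylene groups and the nitrogen, which keeps its hydrogen. C2 is now a ring methylene group, and C9 bears a hydroxyl group, O1-H2, beside its methyl group, a stereocentre drawn in one configuration.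

Gas phase, electronic energies, barriers from the minimum at the reactant end of the path; the geometries come from B3LYP-D3(BJ)/def2-SVP. At B3LYP/def2-SVP this step's barrier is 83.8 kcal/mol, at B3LYP-D3(BJ)/def2-SVP 82.3 kcal/mol: a move by -1.5 kcal/mol. Over 95 steps of the class, computed alike, that change has a median of -0.5 kcal/mol; its middle eight tenths run from -1.4 kcal/mol to 0.0 kcal/mol: this step lies under the lower end of that span. Between B3LYP/def2-SVP and B3LYP-D3(BJ)/def2-SVP the class's median move is small, -0.5 kcal/mol: on a next step of this class computed alike it is the allowance that counts: 0.9 kcal/mol around the barrier at B3LYP/def2-SVP with the median added, as in eight of ten or more of these steps. On this step itself 83.8 kcal/mol with the median added gives 83.3 kcal/mol, 1.0 kcal/mol from the 82.3 kcal/mol at B3LYP-D3(BJ)/def2-SVP: outside that allowance; taken as it is, the barrier at B3LYP/def2-SVP misses that at B3LYP-D3(BJ)/def2-SVP by 1.5 kcal/mol; this step is itself among the 95 steps counted.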